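All four paths start from the same two molecules, the diene `Br[C:5]([CH:3]=[CH2:9])=[CH2:4]` and the aldehyde `Fc1ccccc1C[CH:1]=[O:6]`. In each of them the two end carbons of the diene, C4 and C9, take up C1 and O6 of the aldehyde, and a ring of six atoms closes with the oxygen in it. In every path C1-O6 drops to a single bond, C5-C3 rises to a double bond, and C4-C5 and C3-C9 drop to single bonds.

What tells the paths apart? One difference is the orientation of the two molecules. The meta paths are drawn as `Br[C:5]([CH:3]=[CH2:9])=[CH2:4].Fc1ccccc1C[CH:1]=[O:6]>>Fc1ccccc1C[C@H:1]1[CH2:4][C:5](Br)=[CH:3][CH2:9][O:6]1`: C4-C1 forms and C9-O6 forms, and the ring product is `Fc1ccccc1C[C@H]1CC(Br)=CCO1`. The para paths are drawn as `Br[C:5]([CH:3]=[CH2:9])=[CH2:4].Fc1ccccc1C[CH:1]=[O:6]>>Fc1ccccc1C[C@@H:1]1[CH2:9][CH:3]=[C:5](Br)[CH2:4][O:6]1`: C9-C1 forms and C4-O6 forms, and the ring product is `Fc1ccccc1C[C@@H:1]1[CH2:9][CH:3]=[C:5](Br)[CH2:4][O:6]1`. Each orientation then goes by two names, endo and exo, with the same new bonds under both. The exo meta path ends in `Fc1ccccc1C[C@@H:1]1[CH2:4][C:5](Br)=[CH:3][CH2:9][O:6]1` and the exo para path in `Fc1ccccc1C[C@H:1]1[CH2:9][CH:3]=[C:5](Br)[CH2:4][O:6]1`, each with C1 drawn in the opposite configuration to its endo partner. These are mirror images of the drawn endo products, but the hand is arbitrary, as each path gives both enantiomers. How far have the new bonds come at each transition state, how high is each barrier, and do orientation and name part the barriers?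

Take the endo meta path. In all four transition states the reacting atoms form a ring of six atoms, and the question here is how far the two new bonds have come. Bond orders are Wiberg bond orders in the IAO basis, at B3LYP-D3(BJ)/def2-SVP. C4-C1 has made 48% of its change in bond order at the transition state of the endo meta path, and C9-O6 has made 35% of its change in bond order. The same structure has a synchronicity of 0.84 at the transition state of the endo meta path.

Where does the exo meta path stand, with the same two new bonds? C4-C1 has made 46% of its change in bond order at the transition state of the exo meta path, and C9-O6 has made 36% of its change in bond order. This transition state has a synchronicity of 0.88 at the transition state of the exo meta path.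

Now the para orientation, where the new bonds are C9-C1 and C4-O6. On the endo side, C9-C1 has made 47% of its change in bond order at the transition state of the endo para path, and C4-O6 has made 39% of its change in bond order. The optimised structure has a synchronicity of 0.91 at the transition state of the endo para path. On the exo side, C9-C1 has made 44% of its change in bond order at the transition state of the exo para path, and C4-O6 has made 39% of its change in bond order. This last structure has a synchronicity of 0.94 at the transition state of the exo para path.

How high is each barrier? Unless the sentence names something else, read every energy as electronic energy at ωB97M-V/def2-TZVP on geometries from B3LYP-D3(BJ)/def2-SVP in the gas phase and every barrier as measured from the separated molecules. In rising order of the barrier in electronic energy above the separated molecules at ωB97M-V/def2-TZVP//B3LYP-D3(BJ)/def2-SVP in the gas phase: the endo meta path, 24.4 kcal/mol, and the exo meta path, 24.7 kcal/mol, about the same; the endo para path, 26.1 kcal/mol, and the exo para path, 26.9 kcal/mol, about the same.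

Does the name part the two meta paths? The barrier in electronic energy above the separated molecules at ωB97M-V/def2-TZVP//B3LYP-D3(BJ)/def2-SVP in the gas phase of the exo meta path and that of the endo meta path lie 0.3 kcal/mol apart, which counts as about the same. The endo meta path and the exo meta path lie too close to name a winner.

And how do the para paths stand beside the endo meta path? The barrier in electronic energy above the separated molecules at ωB97M-V/def2-TZVP//B3LYP-D3(BJ)/def2-SVP in the gas phase of the endo meta path lies 1.7 kcal/mol below that of the endo para path. For the other para path, the barrier in electronic energy above the separated molecules at ωB97M-V/def2-TZVP//B3LYP-D3(BJ)/def2-SVP in the gas phase of the exo para path lies 2.5 kcal/mol above that of the endo meta path. The series as a whole has a range of 2.5 kcal/mol between the lowest and the highest value of the barrier in electronic energy above the separated molecules at ωB97M-V/def2-TZVP//B3LYP-D3(BJ)/def2-SVP in the gas phase in the series.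

Where on the path do the four transition states stand? The transition state is central in all four paths.

And C9-C1 beside C4-O6 on the exo para path? At the transition state of the exo para path, C9-C1 and C4-O6 are about equally far along.

What do the four ring products come to, against the molecules they start from? In rising order of the reaction energy in electronic energy between the separate, relaxed molecules of the two sides at ωB97M-V/def2-TZVP//B3LYP-D3(BJ)/def2-SVP in the gas phase: the endo meta path, -30.2 kcal/mol, and the exo meta path, -30.2 kcal/mol, and the endo para path, -29.9 kcal/mol, and the exo para path, -29.9 kcal/mol, about the same.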